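`C[C@@H:3]1[CH:2]=[C:9](c2ccc(Cl)cc2)[CH2:8][C:6](=O)[O:7]1`

Read as drawn, the reactant carries a substituent on or beside nearly every atom that will take part. It is a six-membered lactone. C3 bears a methyl group and one hydrogen, is drawn as a stereocentre, and is bonded to the ring oxygen O7. C3 is also bonded to C2, which carries one hydrogen and is doubly bonded to C9. C9 bears the aryl ring, whose chlorine stands para to the point of attachment. The other ring neighbour of C9 is the methylene carbon C8. C8 is bonded to the carbonyl carbon C6, and C6 closes the ring through O7.

The step as drawn is `C[C@@H:3]1[CH:2]=[C:9](c2ccc(Cl)cc2)[CH2:8][C:6](=O)[O:7]1>>C/[CH:3]=[CH:2]\[C:9](c1ccc(Cl)cc1)=[CH2:8].O=[C:6]=[O:7]`.

The step drawn here, read from left to right, is a retro-hetero-Diels-Alder loss of carbon dioxide from a 3,6-dihydro-2-pyranone to a diene.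

Two bonds must break, C8-C6 and C3-O7. In the drawn products C8-C9 rises to a double bond and C2-C3 rises to a double bond, while C9-C2 drops to a single bond. O7-C6 rises to a double bond in the carbon dioxide.

From these structures alone, a forecaster could reason a good way. The forecaster reasoned that six electrons would move in a cyclic array, so a single transition state should be met with no intermediate and the path should run in one stage. The two breaking bonds were thought to differ strongly in character. C3-O7 was thought to be a polar bond at a secondary allylic carbon. The forecaster pictured positive charge building on C3 and spreading across the growing diene. C8-C6 was thought to be a nonpolar bond whose cleavage would leave charge on C8. The forecaster concluded that C3-O7 would lengthen first and that C8-C6 would follow as the fragments separated. On the energy, the forecaster reasoned that carbon dioxide would be a poor partner for cycloaddition. It reasoned that the aryl group on C9 and the methyl group on C3 would lower the cost by stabilising the developing diene and the partial positive charge at C3. The forecaster also assumed a roughly thermoneutral reaction, so the transition state should sit near the middle of the path.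

The path itself can now be followed from the reactant end. In what follows, the level is B3LYP-D3(BJ)/def2-SVP in the gas phase and the energies are given in electronic energy, unless something else is named; a barrier is counted from the minimum at the reactant end of the path. Throughout, the bond orders are of Wiberg's kind, in the IAO basis.

The atoms to keep in view are those of the two ring bonds that must break. 1% into the stretch of the path in which the bonds change, the electronic energy at B3LYP-D3(BJ)/def2-SVP in the gas phase stands at 11.4 kcal/mol above the minimum at the reactant end of the path; C8-C6 is 1.52 Å long (bond order 0.94), C3-O7 is 1.60 Å long (0.83).

Where on the path does the summit stand, and how high is it? The transition state lies at 54% of the stretch of the path in which the bonds change. That summit carries a barrier in electronic energy above the minimum at the reactant end of the path at B3LYP-D3(BJ)/def2-SVP in the gas phase that comes to 42.2 kcal/mol. Beside it stands a barrier in electronic energy above the minimum at the reactant end of the path at ωB97M-V/def2-TZVP//B3LYP-D3(BJ)/def2-SVP in the gas phase that comes to 48.7 kcal/mol. For the height of the summit, the blind forecast of 36.0 kcal/mol for the barrier in electronic energy above the minimum at the reactant end of the path at B3LYP-D3(BJ)/def2-SVP in the gas phase was 6.2 kcal/mol too low. The blind forecast that the transition state would be central holds: judged by how far the bond changes have come, the transition state is central. As for the form of the path, the forecast that the path would run in one stage holds: the path runs in one stage.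

Do the two ring bonds change in one motion, or one behind the other? C3-O7 reaches half of its change at 39% of the stretch of the path in which the bonds change. Its partner comes next: C8-C6 reaches half of its change at 64% of that stretch. The blind forecast that C3-O7 would change before C8-C6 along the path holds: along the path C3-O7 changes before C8-C6. At the transition state, C3-O7 is further along than C8-C6.

The last place to inspect lies on the far side of the summit, with the same two ring bonds in view. 97% into the stretch of the path in which the bonds change, the electronic energy at B3LYP-D3(BJ)/def2-SVP in the gas phase stands at 22.8 kcal/mol above the minimum at the reactant end of the path; C8-C6 is 2.30 Å long (bond order 0.10), C3-O7 is 2.58 Å long (0.01). At 97% of that stretch the path is not yet at its end: the energy there lies 21.9 kcal/mol above the minimum at the product end of the path. The calculation finds a 0.9 kcal/mol reaction energy in electronic energy between the minima at the two ends of the path at B3LYP-D3(BJ)/def2-SVP in the gas phase.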